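`C[Si](C)(C)O[C:9]1=[C:8](C)[CH2:6][CH:11]=[CH:7][CH2:5]1>>C[Si](C)(C)O[c:9]1[c:8](C)[cH:6][cH:11][cH:7][cH:5]1.[H][H]`

`C[C:8]1=[C:9](c2ccco2)[CH2:5][CH:7]=[CH:11][CH2:6]1>>C[c:8]1[c:9](-c2ccco2)[cH:5][cH:7][cH:11][cH:6]1.[H][H]`

As drawn, from left to right, either reaction is a loss of dihydrogen from a cyclohexa-1,4-diene to an arene.

The single change between the two structures is the group on C9: the trimethylsiloxy member carries a trimethylsiloxy group there, bonded through its oxygen, and the 2-furyl member carries a 2-furyl ring, bonded through the ring carbon next to the furan oxygen. The rest of the drawing is shared. Each reactant is a six-membered carbon ring with one double bond between C8 and C9 and another between C7 and C11, and a methyl group stands on C8. C5 joins C9 to C7, and C6 joins C8 to C11; these two ring carbons are the methylene positions, and they carry H5 and H6. In both reactions the H5-C5 bond breaks, the C6-H6 bond breaks, and the H5-H6 bond forms. C5-C9, C5-C7, C8-C6 and C6-C11 each gain double-bond character in the arene ring. C9 takes part in none of the bonds that form or break as drawn. It is bonded to C5, so the changed group stands next to a reacting atom, and C8 lies between C9 and C6. The products are dihydrogen, made from H6 and H5, and a benzene ring with the methyl group on C8 and, on the neighbouring C9, the trimethylsiloxy group in one member and the 2-furyl ring in the other.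

Both members' barriers are counted from the reactant at its lowest located minimum; a gap is called only where it is larger than 1.0 kcal/mol; one set of geometries, from B3LYP-D3(BJ)/def2-SVP, serves both kinds of energy, and the harmonic frequencies come from there too; the barriers are given at B3LYP-D3(BJ)/def2-SVP, in the gas phase, all of them; 298.15 K and 1 atm, ideal gas, are the conditions of the free energies.

The trimethylsiloxy member comes to a barrier of 47.5 kcal/mol in electronic energy, the 2-furyl member to one of 45.9 kcal/mol: the two lie 1.6 kcal/mol apart, and the 2-furyl member has the lower barrier.

In free energy one finds a barrier of 44.0 kcal/mol for the trimethylsiloxy member and of 41.8 kcal/mol for the 2-furyl member; the gap is 2.2 kcal/mol, and the lower barrier is the 2-furyl member's.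

The barriers move by -3.5 kcal/mol for the trimethylsiloxy member and by -4.1 kcal/mol for the 2-furyl member between electronic energy and free energy; the gap between the two, counted as the 2-furyl member's barrier less the trimethylsiloxy member's, changes from -1.6 kcal/mol to -2.2 kcal/mol, by 0.6 kcal/mol.

Over 107 counted pairs, made of 71 reactions of this class, barriers move by 4.0 kcal/mol in the median, gaps by 0.2 kcal/mol, each taken without its sign; in eight of ten pairs the gap moves by 0.7 kcal/mol at most; 45 of the pairs have a gap that is called in electronic energy: in free energy the order is kept in 43 of these, turned round in none and too close to call in 2; this pair is one of those counted.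

With a further pair of the class in view, the gap in free energy is estimated as the gap in electronic energy, plus or minus 0.7 kcal/mol in eight cases of ten; a single barrier is another matter: its median move, 4.0 kcal/mol, is at least twice the gap's, 0.2 kcal/mol; the 0.7 kcal/mol comes from the spread of the gaps' moves and says nothing of the error of the harmonic treatment.

For this pair the gap's move is 0.6 kcal/mol: within the 0.7 kcal/mol that covers eight cases of ten; and the order stands: the lower barrier is the 2-furyl member's in electronic energy and in free energy.

How often such an estimate holds was counted on some computed cases of the class; for further cases it may hold less often.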